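What does putting a 4-acetylphenyl group in place of a (trimethylsilyl)methyl group do to the barrier and to the transition state when an alkyne closes a ring with `C#[N+][NH-]`?

The answer starts from the drawing. The (trimethylsilyl)methyl member reacts as `[CH:7]#[N+:8][NH-:9].C[Si](C)(C)CC[C:5]#[CH:4]>>C[Si](C)(C)CC[c:5]1[cH:7][n:8][nH:9][cH:4]1`. The 4-acetylphenyl member has the alkyne `[CH:4]#[C:5]Cc1ccc(C(C)=O)cc1`, and the rest of the reaction is unchanged. In both, C4 is the terminal alkyne carbon and C5 the internal one; C7 is the carbon bound to N8, and N9 carries a hydrogen. Two bonds form, C7-C5 and N9-C4, and the atoms C5, C7, N8, N9 and C4 close a five-membered ring.

Now the place of the change. C5 carries a methylene in both members, and the varied group hangs on that methylene. The first atom of the group stands two bonds from C5 and three from C4. The group sits on no atom that gains a bond, but on an atom next to one.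

That leaves several questions. Does the barrier move with a change at this distance? Does the group alter the progress of C7-C5, the new bond nearest to it, or of N9-C4? Does it touch the charges on the reacting atoms? Where does each step end?

The barrier comes into view once the energies are defined: unless the sentence names something else, read every energy as electronic energy at ωB97M-V/def2-TZVP on geometries from B3LYP-D3(BJ)/def2-SVP in the gas phase and every barrier as measured from the complex of the two partners. From the (trimethylsilyl)methyl member to the 4-acetylphenyl member the barrier in electronic energy above the complex of the two partners at ωB97M-V/def2-TZVP//B3LYP-D3(BJ)/def2-SVP in the gas phase goes up by 1.1 kcal/mol, from 14.0 kcal/mol to 15.1 kcal/mol.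

Next come the two transition states, bond by bond. For this comparison, by bond order is meant the Wiberg bond order in the IAO basis, by charge the IAO charge, at B3LYP-D3(BJ)/def2-SVP. The bond to ask about is C7-C5, at the carbon that carries the chain, and beside it N9-C4, at the terminal carbon. C7-C5 and N9-C4 are about equally far along at the transition state of the (trimethylsilyl)methyl member, and at the transition state of the 4-acetylphenyl member, C7-C5 and N9-C4 are about equally far along. With the two members set side by side, the two members are about the same in the share of its change in bond order that C7-C5 has made, the share of its change in bond order that N9-C4 has made, the charge on C7, the charge on N9, the charge on C5 and the charge on C4, all at the transition state. As for where the saddle point lies on the path, the transition state is early in both members.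

The step ends at `C[Si](C)(C)CC[c:5]1[cH:7][n:8][nH:9][cH:4]1` and at `CC(=O)c1ccc(C[c:5]2[cH:7][n:8][nH:9][cH:4]2)cc1`, where C5 is bonded to C4 and C7, and N9 to C4 and N8. For these two ends of the path, the reaction energy in electronic energy between the minima at the two ends of the path at ωB97M-V/def2-TZVP//B3LYP-D3(BJ)/def2-SVP in the gas phase for the (trimethylsilyl)methyl member, -105.6 kcal/mol, is lower than that for the 4-acetylphenyl member, -104.4 kcal/mol.

The calculation also gives a barrier for the (trimethylsilyl)methyl member of 13.6 kcal/mol in electronic energy above the complex of the two partners at B3LYP-D3(BJ)/def2-SVP in the gas phase and a barrier for the 4-acetylphenyl member of 14.0 kcal/mol in electronic energy above the complex of the two partners at B3LYP-D3(BJ)/def2-SVP in the gas phase.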